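Which ring of atoms carries the bond changes in the step `C[B:9](C)[O:4][C:3](c1ccc(C#N)cc1)=[CH2:2].[CH2:5]=[O:6]>>C[B:9](C)[O:6][CH2:5][CH2:2][C:3](c1ccc(C#N)cc1)=[O:4]`, and what stands on each side of it?

As drawn, from left to right, this step is an aldol addition of a boron enolate to an aldehyde over a ring of six in which boron passes from the enolate's oxygen to the aldehyde's.

The ring runs through six atoms: C2, C3, O4, B9, O6 and C5. Four of them, C2, C3, O4 and B9, come from one molecule on the left side, and the remaining two, C5 and O6, come from the other. The molecule that supplies the four is the boron enolate `[CH2:2]=[C:3]([O:4][B:9](C)C)c1ccc(C#N)cc1`. In it, C3 is double-bonded to the methylene carbon C2, and O4 stands between C3 and B9. The molecule that supplies the two is formaldehyde, `[CH2:5]=[O:6]`, with C5 double-bonded to O6. The right side holds one molecule, `C[B:9](C)[O:6][CH2:5][CH2:2][C:3](=[O:4])c1ccc(C#N)cc1`, a ketone with C3 as its carbonyl carbon and a boron-bearing oxygen, O6, on the chain that C2 and C5 form.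

C2-C5 is a new carbon-carbon bond, and it links the two molecules of the left side. B9-O6 is a new boron-oxygen bond. O4-B9 breaks, which leaves O4 bonded to C3 alone. C3-O4 rises to a double bond. C2-C3 drops to a single bond, and O6-C5 drops to a single bond as well.

The group on C3 is a benzene ring with a cyano group at its para position. B9 bears two methyl groups. C2 and C5 each bear two hydrogens.

The geometries, the harmonic frequencies and the energies all come from one level, B3LYP-D3(BJ)/def2-SVP in the gas phase; the class is one in which two molecules become one; each reaction energy is the difference between the separate, relaxed molecules of the two sides: what the product side has, less what the reactant side has; ideal gases, 1 atm for each species, 298.15 K: so the free energies are defined; the entropy term is the step's change of entropy times minus the temperature, and entropy that is lost gives that term a plus sign.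

The electronic reaction energy of this step, -35.9 kcal/mol, becomes -19.7 kcal/mol in free energy: the correction amounts to +16.2 kcal/mol.

The entropy term alone comes to +12.4 kcal/mol: the product is one molecule where two moved and turned freely, and that motion is now vibration; the remaining +3.8 kcal/mol of the correction comes from zero-point energy and thermal enthalpy.

For the 30,148 computed steps of whatever class in which two molecules become one, the largest with 28 non-hydrogen atoms, +18.1 kcal/mol is the median correction, and from +16.0 kcal/mol to +19.8 kcal/mol lie four in five; for a similar step of a class not counted here the rule by the count of molecules says: add 18.1 kcal/mol to its electronic reaction energy; margin 2.1 kcal/mol. That margin comes from the classes counted, most of them cycloadditions, and does not hold for every class: many steps that join two molecules add only about 15 kcal/mol.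

Taken by itself, this class has 70 counted steps with a median correction of +16.3 kcal/mol, and +15.0 kcal/mol to +16.9 kcal/mol holds four in five; this step's own correction lies inside that range.

On a further step of the class the estimate of the reaction energy in free energy is its electronic reaction energy plus 16.3 kcal/mol, with a margin of 1.3 kcal/mol (that range's widest reach from the median: at least four in five of the counted corrections are inside that margin); neither margin says how accurate a reaction energy is at this level: each measures the spread of the correction.

On this step the rule by the count of molecules gives -17.8 kcal/mol against -19.7 kcal/mol computed: 1.9 kcal/mol apart, inside the count's margin of 2.1 kcal/mol.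

Worked with the class's median, -35.9 kcal/mol plus 16.3 kcal/mol comes to -19.6 kcal/mol, which lies 0.1 kcal/mol from the computed -19.7 kcal/mol, inside the class's margin of 1.3 kcal/mol; on this step the class's rule is the closer of the two.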